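`Brc1ccc([C:7]#[CH:4])cc1.C1CO[BH:5]O1`

The bonds to be made, C4-B5 and C7-H5, and the bond to be broken, B5-H5, are named from the atoms labelled in `Brc1ccc([C:7]#[CH:4])cc1.C1CO[BH:5]O1>>Brc1ccc(/[CH:7]=[CH:4]/[B:5]2OCCO2)cc1`, H5 being the hydrogen that starts on B5. The step drawn here, read from left to right, is a hydroboration of an alkyne by a free monomeric borane, boron and hydrogen adding to one side over four centres. The alkyne, `[CH:4]#[C:7]c1ccc(Br)cc1`, is a terminal one: C7 and C4 are joined by a triple bond, C4 carries one hydrogen, and C7 carries a benzene ring with a bromine para to the alkyne. The borane, `[BH:5]1OCCO1`, has its boron B5 in a five-membered ring, bonded to two ring oxygens that are linked through two methylene groups. H5 is the third substituent on B5. In the step, B5 goes to the terminal carbon C4, and H5 goes to C7, the carbon that bears the aryl ring. C4-C7, drawn triple in the alkyne, is drawn double in the product `Brc1ccc(/[CH:7]=[CH:4]/[B:5]2OCCO2)cc1`. There C4 bears its own hydrogen and the boron of the ring, C7 bears the aryl ring and the former H5, and the aryl ring and the boron stand trans across the new double bond. Electronic energies in the gas phase, barriers from the separated molecules; both levels on geometries from B3LYP-D3(BJ)/def2-SVP. Between B3LYP-D3(BJ)/def2-SVP and ωB97M-V/def2-TZVP this step's barrier moves by +2.2 kcal/mol: from 32.9 kcal/mol to 35.1 kcal/mol. Computed alike, 126 steps of its class show a median move of +2.0 kcal/mol; eight of ten are found in the span from +1.1 kcal/mol to +3.4 kcal/mol: this step lies inside that span. On a next step computed alike the B3LYP-D3(BJ)/def2-SVP barrier and the class's median together estimate the barrier that ωB97M-V/def2-TZVP would give, allowance 1.4 kcal/mol: it held in eight of ten or more of these steps. Before anything is added, this step's two barriers stand 2.2 kcal/mol apart; the sum with the median is 34.9 kcal/mol, 0.2 kcal/mol the distance left: within the allowance. This step is itself among the 126 steps counted.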